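`CCCC[C@@:4]1([F:5])[N:8]=[N:6]1`

You have two bonds to break here, C4-N8 and C4-N6, in the step `CCCC[C@@:4]1([F:5])[N:8]=[N:6]1>>CCCC[C:4][F:5].[N:8]#[N:6]`. The step drawn here, read from left to right, is a loss of dinitrogen from a diazirine to a carbene. What do you have on the left? The molecule `CCCC[C@@:4]1([F:5])[N:8]=[N:6]1` is a three-membered ring of C4, N8 and N6, and the bond between the two nitrogens, N8-N6, is drawn double. What sits on C4 beyond the ring? You find F5 and a straight butyl chain of four carbons. Now look at the right-hand side, where you have two molecules in place of one. The first is `CCCC[C:4][F:5]`: C4 has lost both nitrogens and is drawn with two bonds in all. What is new on the product side between atoms? No pair of atoms is joined there that was apart on the left. The second molecule is `[N:8]#[N:6]`, dinitrogen, made of the two former ring nitrogens. Its N8-N6 rises to a triple bond. Both reaction energies are taken between the separate, relaxed molecules of the two sides, the reactant side's energy being taken off the product side's; in this class one molecule becomes two; everything here is at B3LYP-D3(BJ)/def2-SVP in the gas phase, the geometries and harmonic frequencies too; each species counts as an ideal gas at 1 atm, 298.15 K. In electronic energy the reaction energy is 14.0 kcal/mol, in free energy -0.4 kcal/mol: this step's correction comes to -14.4 kcal/mol. -11.3 kcal/mol is the entropy term by itself: splitting one molecule into two trades vibration for translation and rotation; beside the entropy term stands -3.1 kcal/mol of zero-point energy and thermal enthalpy. Leaving the class aside and counting all 8,144 computed steps in which one molecule becomes two, none larger than 24 non-hydrogen atoms, around a median of -15.1 kcal/mol, four in five of the corrections lie from -17.1 kcal/mol to -13.3 kcal/mol; a step of an unknown class can go by this: take 15.1 kcal/mol off its electronic reaction energy, give or take 2.0 kcal/mol. That margin comes from the steps counted, most of which lose a small molecule, and does not hold for every class: many steps that split a molecule take off about 18 kcal/mol. Narrowed to this class (107 counted steps) the median correction is -14.3 kcal/mol and four in five fall between -14.8 kcal/mol and -12.9 kcal/mol; this step lies inside that range. With the class known, take 14.3 kcal/mol off a further step's electronic reaction energy to get the one in free energy, with a margin of 1.4 kcal/mol (how far that range reaches from its median); both margins are on the correction between the two kinds of energy, neither on the level's own error. Here the rule by the count of molecules yields -1.1 kcal/mol and the calculation -0.4 kcal/mol: a gap of 0.7 kcal/mol, inside that rule's margin of 2.0 kcal/mol. The class's rule on this step: 14.0 kcal/mol less 14.3 kcal/mol gives -0.3 kcal/mol, 0.1 kcal/mol from the computed -0.4 kcal/mol, inside the class's margin of 1.4 kcal/mol; here the class's rule comes nearer. B3LYP-D3(BJ)/def2-SVP puts this step's electronic reaction energy too high: on the same geometries ωB97M-V/def2-TZVP gives +7.2 kcal/mol.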